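In `CC(=O)c1ccc([C:1]2=[CH:2][CH:7]=[CH:4][CH2:5][S:3]2)cc1>>CC(=O)c1ccc([C:1](/[CH:2]=[CH:7]\[CH:4]=[CH2:5])=[S:3])cc1`, one bond has to be broken, S3-C5, and double-bond character has to be made in S3-C1, C7-C2 and C5-C4. The step drawn here, read from left to right, is a six-electron ring opening of a 2H-thiopyran, in which the bond from sulfur to the saturated ring carbon breaks, to an open-chain thiocarbonyl compound with a cis middle double bond. The reactant is a six-membered ring of five carbons and one sulfur. S3 is joined to C1 and to C5, and C5 bears two hydrogens. C1 and C2 share a double bond, as do C7 and C4, and C7-C2 is the single bond that links these two double bonds. C2, C7 and C4 each bear one hydrogen. C1 bears no hydrogen; its substituent is a phenyl ring with an acetyl group in the para position. Once S3-C5 is broken, the ring is open. S3-C1 rises to a double bond and C2-C1 drops to a single bond. C7-C2 rises to a double bond and C4-C7 drops to a single bond. C5-C4 rises to a double bond. In the product S3 is a terminal atom bonded to C1 alone, C1 bears S3, the acetylphenyl group and the chain through C2, and C5 is a methylene end. Both barriers are electronic energies in the gas phase, counted from the reactant at its lowest located minimum, on geometries from B3LYP-D3(BJ)/def2-SVP. This step's barrier is 26.9 kcal/mol at B3LYP-D3(BJ)/def2-SVP and 27.2 kcal/mol at B3LYP-D3(BJ)/def2-TZVP: it moves by +0.3 kcal/mol. In its class 290 steps are computed alike, median move +0.3 kcal/mol; eight of ten are found in the span from +0.1 kcal/mol to +0.7 kcal/mol: this step lies inside that span. The class's median move is small, +0.3 kcal/mol, so it is the allowance that counts; the B3LYP-D3(BJ)/def2-TZVP barrier of a next step computed alike is estimated from its B3LYP-D3(BJ)/def2-SVP barrier by adding the class's median, and 0.4 kcal/mol is the allowance: eight of ten or more of the counted steps lay inside. With no median added, this step's two barriers, 26.9 kcal/mol and 27.2 kcal/mol, are 0.3 kcal/mol apart; the sum comes to 27.2 kcal/mol with the median, 0.0 kcal/mol away: within the allowance. This step belongs to the 290 steps counted.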